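Put this step on the board and read it with me: `C[C:9](C(F)F)=[CH2:7].Fc1cc(F)cc([C:6](=[O:8])[O:5][OH:3])c1>>C[C@:9]1(C(F)F)[CH2:7][O:3]1.Fc1cc(F)cc([C:6]([OH:8])=[O:5])c1`. What does somebody think who sees only these structures? The forecaster reasoned that the groups on the double bond would pull in two directions.

The step drawn here, read from left to right, is an epoxidation of an alkene by a peracid (the Prilezhaev reaction). Partner A is `[CH2:7]=[C:9](C)C(F)F`, which bears C7 and C9, and partner B is `[O:8]=[C:6]([O:5][OH:3])c1cc(F)cc(F)c1`, which bears O3, H3, O5, C6 and O8.

Now read the drawing. In partner A, C9 carries a methyl group and a difluoromethyl group, and C7 is a bare methylene end. Partner B has two fluorine atoms on its ring. Three bonds form and two break: C7-O3, C9-O3 and H3-O8 form, O3-H3 and O3-O5 break.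

So what did the forecaster make of all that? It reasoned that the methyl group would donate electron density to the double bond. It also reasoned that the difluoromethyl group would pull density out again, and that the net result would be a somewhat deactivated alkene. The forecaster argued that the two ring fluorines would make the acyl fragment a better leaving group and would lower the barrier modestly. The forecaster expected a barrier a little above what a richer alkene would show.

And the saddle point? The new carbon-oxygen bonds should still be long there. O3 should sit closer to C7, and that less substituted end should develop the lesser positive charge. H3 should remain attached to O3, and the proton transfer should be only beginning. The forecaster concluded that the transition state would lie early, because the forming bonds would be far from their final lengths and the oxygen-oxygen bond would be only moderately stretched.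

Now turn to the calculation. Energies are given in free energy (low modes after Grimme, 1 M) at M06-2X/def2-TZVP//B3LYP-D3(BJ)/def2-SVP in the gas phase, unless something else is named, and a barrier is counted from the complex of the two partners. The saddle point it locates has a single imaginary frequency of 443i cm-1, and the path runs in one stage.

Which orbital pair lies closer? The gap from the HOMO of partner A to the LUMO of partner B at B3LYP-D3(BJ)/def2-SVP, 5.3 eV, is smaller than the gap from the HOMO of partner B to the LUMO of partner A at B3LYP-D3(BJ)/def2-SVP, 7.2 eV.

What does each partner pay to reach that saddle point? The electronic distortion energy of partner A at B3LYP-D3(BJ)/def2-SVP in the gas phase, 2.0 kcal/mol, is smaller than that of partner B, 27.1 kcal/mol.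

How high is the climb in free energy, then, from one method to the next? The barrier in free energy (low modes after Grimme, 1 M) above the complex of the two partners in the gas phase, always with the saddle point and the minima on both sides as optimised at B3LYP-D3(BJ)/def2-SVP, comes to 20.2 kcal/mol at B3LYP-D3(BJ)/def2-SVP, 18.5 kcal/mol at B3LYP-D3(BJ)/6-31G(d), 18.6 kcal/mol at B3LYP-D3(BJ)/def2-TZVP, 32.1 kcal/mol at M06-2X/6-31G(d) and 32.3 kcal/mol at M06-2X/def2-TZVP. The blind forecast of 20.0 kcal/mol for the barrier in free energy (low modes after Grimme, 1 M) above the complex of the two partners at M06-2X/def2-TZVP//B3LYP-D3(BJ)/def2-SVP in the gas phase came out 12.3 kcal/mol too low.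

Now look at the geometry of the saddle point. On the methylene side you find a C7-O3 distance of 2.05 Å at the transition state. The forecast of 2.02 Å for C7-O3 came out 0.03 Å too short, which counts as a hit.

Next, take the proton. The optimised structure has an H3-O8 distance of 1.59 Å. The forecast of 1.55 Å for H3-O8 came out 0.04 Å too short, which counts as a hit.

On the bond that H3 leaves, you read an O3-H3 distance of 0.99 Å at the reactant end of the path, and then an O3-H3 distance of 1.02 Å at the transition state. For O3-O5 the path runs from an O3-O5 distance of 1.42 Å at the reactant end of the path to an O3-O5 distance of 1.83 Å at the transition state.

How far has each bond come by that point? Charges are IAO charges and bond orders are Wiberg bond orders in the IAO basis, at B3LYP-D3(BJ)/def2-SVP. C7-O3 stands at 36% of its change in bond order at the transition state, and C9-O3 stands at 31% of its change in bond order. O3-O5 stands at 47% of its change in bond order, while H3-O8 stands at 15% of its change in bond order. The bond order of O3-O5 at the transition state, 0.52, is smaller than that of O3-H3, 0.69.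

What about the saddle point as a whole? The several forming and breaking bonds have made 28% of their change in bond order on average at the transition state. The blind forecast that the transition state would be early holds: the transition state is early. For steps of this kind the more reliable ωB97M-V/def2-TZVP puts the barrier about 4 kcal/mol lower than M06-2X/def2-TZVP does.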